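I start with the bonds in `COC[C:9]#[C:8][CH2:1][B:3]1OCCO1.FC[CH:2]=[O:5]>>COC[C:9](=[C:8]=[CH2:1])[C@H:2](CF)[O:5][B:3]1OCCO1`: C9-C2 has to form, B3-O5 has to form, C1-B3 has to break. That is my list. Now I read the left side. C1 is a methylene carbon, bonded to B3 and to C8. C8 and C9 share the triple bond. C9 carries the methoxymethyl group. In the aldehyde, C2 is double-bonded to O5 and carries one hydrogen and the fluoromethyl group. The ring on the boron has five members: one boron, two oxygens, two carbons. The same ring stands on the right.

Now the right side. O5 is bonded to B3. C2 is bonded to C9 and to O5. C8 stands between two double bonds. So the drawing asks for changes beyond my list. O5-C2 drops to a single bond. C8-C1 rises to a double bond. C9-C8 goes from a triple bond to a double bond. I name the step before going on.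

The step drawn here, read from left to right, is a propargylboration of an aldehyde, in which the far end of the triple bond takes the carbonyl carbon over a ring of six.

Three things remain open for me: the place of the transition state, its height, and the order in which the bonds change. I fix my conventions now. Unless the sentence names something else, read every energy as electronic energy at B3LYP-D3(BJ)/def2-SVP in the gas phase and every barrier as measured from the complex of the two partners. By bond order is meant the Wiberg bond order in the IAO basis, by charge the IAO charge.

I follow the path with three labels in view: C9-C2, B3-O5 and C1-B3. In the calculation, once 25% of the stretch of the path in which the bonds change lies behind, the electronic energy at B3LYP-D3(BJ)/def2-SVP in the gas phase has come to 7.4 kcal/mol above the complex of the two partners; C9-C2 measures 2.82 Å (bond order 0.05), B3-O5 measures 1.83 Å (0.39), C1-B3 measures 1.62 Å (0.86).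

Where does the transition state lie? The transition state lies at 59% of the stretch of the path in which the bonds change.

How high is it? The calculation finds a barrier of 11.8 kcal/mol in electronic energy above the complex of the two partners at B3LYP-D3(BJ)/def2-SVP in the gas phase. Beside it I put a barrier of 13.7 kcal/mol in electronic energy above the complex of the two partners at ωB97M-V/def2-TZVP//B3LYP-D3(BJ)/def2-SVP in the gas phase.

How far along are the three bonds at the transition state? At the transition state the three forming and breaking bonds stand, on average, at 42% of their change in bond order; under 40% counts as early and over 60% as late, so it is central; the per cent of the stretch measures something else, the place on the way.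

Which of the two new bonds has come further there? At the transition state, C9-C2 is less advanced than B3-O5.

And do the bonds change together or one after the other? Along the path C9-C2 lags behind B3-O5, and along the path B3-O5 changes before C1-B3. I note the overall form of the path. The path has a single stage.

I go on to the descending side and keep my eye on C1-B3, the one bond on my list that breaks. On the computed path, once 97% of the stretch of the path in which the bonds change lies behind, the electronic energy at B3LYP-D3(BJ)/def2-SVP in the gas phase has come to 16.2 kcal/mol below the complex of the two partners; C9-C2 measures 1.56 Å (bond order 0.92), B3-O5 measures 1.37 Å (1.08), C1-B3 measures 2.37 Å (0.10).

The path goes on beyond the point at 97% of that stretch: the energy there is still 16.9 kcal/mol above the minimum at the product end of the path. For the whole step I have a -33.1 kcal/mol reaction energy in electronic energy between the minima at the two ends of the path at B3LYP-D3(BJ)/def2-SVP in the gas phase.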